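On the left of `CO/[CH:1]=[CH:8]/[CH:3]=[CH2:2].O=C1C[C:9](=[CH2:5])C(=O)O1>>CO[C@@H:1]1[CH:8]=[CH:3][CH2:2][C@@:9]2(CC(=O)OC2=O)[CH2:5]1`, C1 carries a methoxy group and C2 is a methylene end of the same chain of four carbons. In the other molecule, C9 is a ring atom of a five-membered ring and carries a ring carbonyl group and a ring methylene group, while C5 is a bare methylene end. C2-C9 and C1-C5 form as new bonds. C3-C8 rises to a double bond, and C2-C3, C8-C1 and C9-C5 each drop to a single bond. As drawn, from left to right, this step is a Diels-Alder reaction. At the transition state the reacting atoms form a ring of six atoms, in the endo arrangement.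

The forecaster reasoned that the methoxy group would make the diene a strong donor. It reasoned that the dienophile would be strongly activated. A narrowed frontier gap should then keep the barrier low. Two carbon-carbon sigma bonds replacing two pi bonds should make the step strongly exothermic.

For the numbers, barriers are counted from the separated molecules; unless something else is named they are given in electronic energy, in the gas phase, at ωB97M-V/def2-TZVP//B3LYP-D3(BJ)/def2-SVP. The calculation finds a barrier of 17.9 kcal/mol in electronic energy above the separated molecules at ωB97M-V/def2-TZVP//B3LYP-D3(BJ)/def2-SVP in the gas phase. The blind forecast of 12.0 kcal/mol for the barrier in electronic energy above the separated molecules at ωB97M-V/def2-TZVP//B3LYP-D3(BJ)/def2-SVP in the gas phase lies 5.9 kcal/mol under the calculated value.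

The same saddle point carries other numbers. Next comes a barrier of 19.7 kcal/mol in electronic energy with zero-point energy above the separated molecules at ωB97M-V/def2-TZVP//B3LYP-D3(BJ)/def2-SVP in the gas phase. Enthalpy brings a barrier of 18.9 kcal/mol in enthalpy above the separated molecules at ωB97M-V/def2-TZVP//B3LYP-D3(BJ)/def2-SVP in the gas phase. Free energy brings a barrier of 33.4 kcal/mol in free energy (harmonic, 1 atm) above the separated molecules at ωB97M-V/def2-TZVP//B3LYP-D3(BJ)/def2-SVP in the gas phase. The other standard state gives a barrier of 31.6 kcal/mol in free energy (harmonic, 1 M) above the separated molecules at ωB97M-V/def2-TZVP//B3LYP-D3(BJ)/def2-SVP in the gas phase. The treatment of low modes after Grimme gives each vibration an entropy between that of a harmonic oscillator and that of a free rotor, the closer to the rotor the softer the vibration, while zero-point energy and enthalpy stay harmonic. This treatment yields a barrier of 34.1 kcal/mol in free energy (low modes after Grimme, 1 atm) above the separated molecules at ωB97M-V/def2-TZVP//B3LYP-D3(BJ)/def2-SVP in the gas phase. Its counterpart on the other standard state is a barrier of 32.2 kcal/mol in free energy (low modes after Grimme, 1 M) above the separated molecules at ωB97M-V/def2-TZVP//B3LYP-D3(BJ)/def2-SVP in the gas phase.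

The geometries can also serve for other levels of theory. The barrier in electronic energy above the separated molecules in the gas phase, always with the saddle point and the minima on both sides as optimised at B3LYP-D3(BJ)/def2-SVP, comes to 11.5 kcal/mol at B3LYP-D3(BJ)/def2-SVP, 12.6 kcal/mol at PBE0-D3(BJ)/def2-TZVP, 15.4 kcal/mol at ωB97X-D/def2-SVP, 19.4 kcal/mol at ωB97X-D/def2-TZVP and 17.9 kcal/mol at ωB97M-V/def2-TZVP. Measured against the geometry's own level, going from B3LYP-D3(BJ)/def2-SVP to PBE0-D3(BJ)/def2-TZVP//B3LYP-D3(BJ)/def2-SVP, in electronic energy in the gas phase, raises the barrier, counted from the separated molecules, by 1.1 kcal/mol. Likewise, going from B3LYP-D3(BJ)/def2-SVP to ωB97X-D/def2-SVP//B3LYP-D3(BJ)/def2-SVP, in electronic energy in the gas phase, raises the barrier, counted from the separated molecules, by 3.9 kcal/mol. The last comparison of this kind is that going from B3LYP-D3(BJ)/def2-SVP to ωB97X-D/def2-TZVP//B3LYP-D3(BJ)/def2-SVP, in electronic energy in the gas phase, raises the barrier, counted from the separated molecules, by 7.9 kcal/mol.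

Continuum solvent is the final variation. Going from the gas phase to a conductor-like polarizable continuum model of acetonitrile at B3LYP-D3(BJ)/def2-SVP, in electronic energy, moves the barrier, counted from the separated molecules, by 0.1 kcal/mol, which counts as about the same. Going from the gas phase to the SMD (solvation model based on density) continuum model of acetonitrile at B3LYP-D3(BJ)/def2-SVP, in electronic energy, moves the barrier, counted from the separated molecules, by 0.3 kcal/mol, which counts as about the same. Going from the gas phase to a conductor-like polarizable continuum model of toluene at B3LYP-D3(BJ)/def2-SVP, in electronic energy, moves the barrier, counted from the separated molecules, by 0.1 kcal/mol, which counts as about the same. Going from the gas phase to the SMD (solvation model based on density) continuum model of toluene at B3LYP-D3(BJ)/def2-SVP, in electronic energy, moves the barrier, counted from the separated molecules, by 0.1 kcal/mol, which counts as about the same.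

The step leads on to the product. The path ends with a -31.1 kcal/mol reaction energy in electronic energy between the minima at the two ends of the path at ωB97M-V/def2-TZVP//B3LYP-D3(BJ)/def2-SVP in the gas phase. It also shows a -26.6 kcal/mol reaction energy in electronic energy between the minima at the two ends of the path at B3LYP-D3(BJ)/def2-SVP in the gas phase. The step has a -41.8 kcal/mol reaction energy in electronic energy between the separate, relaxed molecules of the two sides at ωB97M-V/def2-TZVP//B3LYP-D3(BJ)/def2-SVP in the gas phase. The blind forecast of -40.0 kcal/mol for the reaction energy in electronic energy between the separate, relaxed molecules of the two sides at ωB97M-V/def2-TZVP//B3LYP-D3(BJ)/def2-SVP in the gas phase lies 1.8 kcal/mol over the calculated value and counts as a hit.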